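`C=C/[CH:6]=[N+:3](/C)[CH2-:2].CO[C:1]#[C:5]C`

Every member of this series starts from the same azomethine ylide, `C=C/[CH:6]=[N+:3](\[CH2-:2])C`, a chain of three reacting atoms: C6, N3 and C2. C6 carries a vinyl group, N3 carries a methyl group, and C2 is a methylene end with no substituent beyond its hydrogens. As drawn, the formal positive charge stands on N3 and the formal negative charge on C2. The ylide side of the step is the same throughout.

The partner is an alkyne with two reacting atoms, C1 and C5, joined by the triple bond. C5 carries a methyl group in all four members, and C1 carries the group that varies. The methoxy member has the partner `CC#COC`, the methylthio member `CC#CSC`, the hydroxymethyl member `CC#CCO` and the trifluoromethyl member `CC#CC(F)(F)F`.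

Drawn for the methoxy member, the step is `C=C/[CH:6]=[N+:3](/C)[CH2-:2].CO[C:1]#[C:5]C>>C=C[C@@H:6]1[N:3](C)[CH2:2][C:5](C)=[C:1]1OC`. Two bonds form in it, C6-C1 and C2-C5, and the reacting atoms close a ring of five atoms: C6, N3, C2, C5 and C1. In the product C6-N3 drops to a single bond, and C1-C5, a triple bond in the alkyne, is drawn as a double bond in the ring. The vinyl group stays on C6, now a ring carbon bonded to N3, and the varied group stays on C1, a carbon of the new double bond.

What differs between the members thus sits directly on a reacting atom, and the members fall into two pairs by the atom attached to C1. In the methoxy and methylthio members C1 is bonded to a heteroatom, oxygen in the one and sulfur in the other, and that atom carries a methyl group. In the hydroxymethyl and trifluoromethyl members C1 is bonded to a carbon, which carries a hydroxyl group in the one and three fluorine atoms in the other. The new bond C6-C1 forms at the carbon that bears the varied group. The new bond C2-C5 forms at the carbon that bears the methyl group.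

What order of barriers might one draw from these structures alone? The forecaster reasoned that each barrier would depend mainly on how well the ylide could donate into the empty orbital of the alkyne. It argued that the ranking would then follow the electronic character of the group on C1. The forecaster expected that the trifluoromethyl group would draw density out of the triple bond and lower its empty orbital. It also expected that C1 would become the more electrophilic carbon (probably a mistake, since a trifluoromethyl group normally makes the far carbon, here C5, the more electrophilic one) and would meet the more nucleophilic end of the ylide. The forecaster thought that this would give the trifluoromethyl member the lowest barrier of the four. The forecaster judged that the hydroxymethyl group would be nearly neutral and expected that this member would come second. The forecaster reasoned that the methylthio group would push density into the triple bond and raise its empty orbital. It thought that sulfur would take some of that density back and expected that this member would come third. The forecaster expected that the methoxy group would be the strongest donor and would push the empty orbital highest. The mismatch with the ylide would then be worst and the barrier the largest.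

Now to the energies. Here the level is ωB97M-V/def2-TZVP//B3LYP-D3(BJ)/def2-SVP in the gas phase, energies are told in electronic energy and a barrier is measured from the separated molecules, save where something else is named. Turning to the four barriers, the blind forecast that the barriers would rise in the order the trifluoromethyl member, the hydroxymethyl member, the methylthio member and the methoxy member holds as far as the calculation tells them apart: in rising order of the barrier in electronic energy above the separated molecules at ωB97M-V/def2-TZVP//B3LYP-D3(BJ)/def2-SVP in the gas phase: the trifluoromethyl member, -1.5 kcal/mol; the methylthio member, 0.5 kcal/mol, and the hydroxymethyl member, 1.4 kcal/mol, about the same; the methoxy member, 2.9 kcal/mol. Across the series the calculation places a range of 4.4 kcal/mol between the lowest and the highest value of the barrier in electronic energy above the separated molecules at ωB97M-V/def2-TZVP//B3LYP-D3(BJ)/def2-SVP in the gas phase in the series. Beside it stands a range of 5.7 kcal/mol between the lowest and the highest value of the barrier in electronic energy above the separated molecules at B3LYP-D3(BJ)/def2-SVP in the gas phase in the series.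

Does the reaction energy go along with the barrier here? In rising order of the reaction energy in electronic energy between the separate, relaxed molecules of the two sides at ωB97M-V/def2-TZVP//B3LYP-D3(BJ)/def2-SVP in the gas phase: the methoxy member, -89.2 kcal/mol; the trifluoromethyl member, -86.1 kcal/mol; the methylthio member, -82.6 kcal/mol, and the hydroxymethyl member, -82.4 kcal/mol, about the same. Among the four members, in three of the five pairs that differ in both, the lower barrier in electronic energy above the separated molecules at ωB97M-V/def2-TZVP//B3LYP-D3(BJ)/def2-SVP in the gas phase goes with the higher reaction energy between the separate, relaxed molecules of the two sides, in the other two with the lower: the two do not go one way together.

Now the lengths of the new bonds at the transition state. In rising order of the length of C2-C5 at the transition state: the hydroxymethyl member, 2.33 Å, and the methylthio member, 2.33 Å, about the same; the trifluoromethyl member, 2.45 Å; the methoxy member, 2.51 Å. Among the four members, in three of the five pairs that differ in both, the lower barrier in electronic energy above the separated molecules at ωB97M-V/def2-TZVP//B3LYP-D3(BJ)/def2-SVP in the gas phase goes with the shorter C2-C5 distance at the transition state, in the other two with the longer: the two do not go one way together. The other new bond, C6-C1, comes next. In rising order of the length of C6-C1 at the transition state: the methoxy member, 2.41 Å; the hydroxymethyl member, 2.60 Å, and the trifluoromethyl member, 2.60 Å, about the same; the methylthio member, 2.67 Å.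

How evenly do the two new bonds grow? By bond order is meant the Wiberg bond order in the IAO basis, at B3LYP-D3(BJ)/def2-SVP. In rising order of the synchronicity at the transition state: the methylthio member, 0.73; the hydroxymethyl member, 0.79, and the trifluoromethyl member, 0.83, about the same; the methoxy member, 0.98. Within the methoxy member, C2-C5 at the transition state of the methoxy member, 2.51 Å, is longer than C6-C1, 2.41 Å. By bond order, at the transition state of the methoxy member, C2-C5 and C6-C1 are about equally far along.

One question remains: where on the path do the four saddle points stand? The transition state is early in all four members. On average the two forming bonds stand at 17% of their change in bond order at the transition state of the trifluoromethyl member, and on average the two forming bonds stand at 21% of their change in bond order at the transition state of the hydroxymethyl member. On average the two forming bonds stand at 19% of their change in bond order at the transition state of the methylthio member, and on average the two forming bonds stand at 20% of their change in bond order at the transition state of the methoxy member.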